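`C1CC1[N+:4]#[C-:8].Cl[c:2]1[n:1][n:6][c:11](Cl)[n:9][n:3]1`

The forecaster thought of C8 as the atom to watch in `C1CC1[N+:4]#[C-:8].Cl[c:2]1[n:1][n:6][c:11](Cl)[n:9][n:3]1>>Cl[C@:2]12/[C:8](=[N:4]\C3CC3)[C@:11](Cl)([N:6]=[N:1]1)[N:9]=[N:3]2`: a terminal carbon that should carry both a filled lone pair and an empty orbital. The step drawn here, read from left to right, is a [4+1] cycloaddition of an isocyanide to a 1,2,4,5-tetrazine. Partner A is `[C-:8]#[N+:4]C1CC1`, which bears N4 and C8, and partner B is `Cl[c:2]1[n:1][n:6][c:11](Cl)[n:9][n:3]1`, which bears N1, C2, N3, N6, N9 and C11.

What can be read off the drawing before any number? Partner B is a six-membered ring. C2 and C11 stand opposite one another in it, each with a chlorine. Two bonds form, C8-C2 and C8-C11, and both end at C8. The drawn product also shows N3-N9 and N6-N1 with double-bond character, and C8-N4 has dropped from a triple to a double bond.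

How would the two new bonds share the work? The forecaster reasoned that C8 could not serve both carbons symmetrically, so it expected one new bond to be shorter than the other. The forecaster expected C8-C11 to be the shorter one at the saddle point and C8-C2 the longer one. The forecaster judged both bonds to be still stretched against the product, and it concluded that the transition state would be central. And the height of the climb? The forecaster argued that four ring nitrogens and two chlorines should make the ring a strong acceptor for the lone pair of C8. That pairing should ease the climb, and the loss of the ring's stabilisation should hinder it.

Each of these claims needs its own test, and the distances come first. How long is the bond to C2 at the saddle point? The optimised geometries have C8-C2 at 1.60 Å at the product end of the path and C8-C2 at 1.95 Å at the transition state. The forecast of 2.45 Å for C8-C2 came out 0.50 Å too long. The same question goes to the bond to C11, where the calculation places C8-C11 at 1.58 Å at the product end of the path and C8-C11 at 2.16 Å at the transition state. The forecast of 2.05 Å for C8-C11 came out 0.11 Å too short, which counts as a hit. Set side by side, C8-C11 at the transition state, 2.16 Å, is longer than C8-C2, 1.95 Å. The forecast that C8-C11 would be the shorter one does not hold.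

Distances alone say little about bonding, and the next test needs a definition: by bond order is meant the Wiberg bond order in the IAO basis, by charge the IAO charge, at B3LYP-D3(BJ)/def2-SVP. What is happening inside the ring at the saddle point? The two nitrogen pairs show an N3-N9 bond order of 1.59 at the transition state and an N6-N1 bond order of 1.59. The links from C2 to its ring nitrogens carry a C2-N3 bond order of 1.18 and a C2-N1 bond order of 1.18. Those from C11 carry an N9-C11 bond order of 1.22 and a C11-N6 bond order of 1.22. Partner A's own link shows a C8-N4 bond order of 2.49.

And the new bonds themselves? The bond order of C8-C2 at the transition state, 0.43, is larger than that of C8-C11, 0.30. C8-C2 has made 53% of its change in bond order at the transition state, and C8-C11 has made 36% of its change in bond order. The calculation assigns a synchronicity of 0.81 at the transition state. C8-C2 is further along than C8-C11 at the transition state. The two forming bonds have made 45% of their change in bond order on average at the transition state. The blind forecast that the transition state would be central holds: the transition state is central.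

How much charge crosses between the partners? Partner A has given up 0.26 e of charge at the transition state, and partner B has taken up 0.26 e of charge at the transition state. The frontier orbitals come next: the gap from the HOMO of partner B to the LUMO of partner A at B3LYP-D3(BJ)/def2-SVP, 7.7 eV, is larger than the gap from the HOMO of partner A to the LUMO of partner B at B3LYP-D3(BJ)/def2-SVP, 4.4 eV.

What remains is the cost, and a sceptic asks first how it is counted. What follows is electronic energy at ωB97M-V/def2-TZVP on geometries from B3LYP-D3(BJ)/def2-SVP in the gas phase, with each barrier counted from the complex of the two partners, wherever nothing else is named. Who pays for the change of shape? The electronic distortion energy of partner A at B3LYP-D3(BJ)/def2-SVP in the gas phase, 0.8 kcal/mol, is smaller than that of partner B, 30.3 kcal/mol. Against that stands an electronic interaction energy of -22.7 kcal/mol between the two distorted partners at the transition state at B3LYP-D3(BJ)/def2-SVP in the gas phase. The 0.8 kcal/mol of electronic energy to distort partner A, the 30.3 kcal/mol of electronic energy to distort partner B and the electronic interaction energy of -22.7 kcal/mol between them add up to the barrier of 8.4 kcal/mol in electronic energy above the separated molecules at B3LYP-D3(BJ)/def2-SVP in the gas phase.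

What does the whole step deliver? The computed balance is a reaction energy of 1.8 kcal/mol in electronic energy between the minima at the two ends of the path at ωB97M-V/def2-TZVP//B3LYP-D3(BJ)/def2-SVP in the gas phase. Last comes the height of the step itself, for which the calculation gives a 19.7 kcal/mol barrier in electronic energy above the complex of the two partners at ωB97M-V/def2-TZVP//B3LYP-D3(BJ)/def2-SVP in the gas phase. The blind forecast of 18.0 kcal/mol for the barrier in electronic energy above the complex of the two partners at ωB97M-V/def2-TZVP//B3LYP-D3(BJ)/def2-SVP in the gas phase came out 1.7 kcal/mol too low, which counts as a hit.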